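What happens to the atoms in this step, and how far does its barrier depend on the kind of calculation behind it?

Begin with the groups on and next to the reacting atoms in the reaction as drawn: `FC(F)[CH2:4][OH:5].C[CH:6]=[O:3]>>FC(F)[CH:4]=[O:5].C[CH2:6][OH:3]`.

The step drawn here, read from left to right, is an uncatalysed transfer of two hydrogens from an alcohol to a carbonyl group.

The alcohol is difluoroethanol, `FC(F)[CH2:4][OH:5]`, and the carbonyl partner is acetaldehyde, `C[CH:6]=[O:3]`. In the alcohol, C4 is a methylene carbon. It bears the hydroxyl group, whose oxygen O5 carries H5, and two hydrogens, one of them the named H4. Its remaining bond goes to a carbon with two fluorines and one hydrogen, the difluoromethyl group, so the fluorines stand one atom away from C4 and on no reacting atom. In acetaldehyde, C6 is the carbonyl carbon: it is double-bonded to O3, bears one hydrogen and is joined to a methyl group. O3 carries no hydrogen as drawn. All four species are neutral, with no formal charge and no ring.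

Now the changes. H4 leaves C4 and ends on C6: the H4-C4 bond breaks and the H4-C6 bond forms. H5 leaves O5 and ends on O3: the O5-H5 bond breaks and the H5-O3 bond forms. Between the heavy atoms, C4-O5 rises to a double bond and C6-O3 drops to a single bond. The bonds to the fluorines and to the methyl group stay as drawn. What is new: C4 is now the carbonyl carbon of difluoroacetaldehyde, `[O:5]=[CH:4]C(F)F`, with one hydrogen left, while C6 is a methylene carbon of ethanol, `C[CH2:6][OH:3]`, and O3 a hydroxyl oxygen bearing H5.

Geometries from B3LYP-D3(BJ)/def2-SVP; on them electronic energies in the gas phase, barriers from the separated molecules.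

At B3LYP/def2-SVP this step's barrier is 27.5 kcal/mol, at B3LYP-D3(BJ)/def2-SVP 23.6 kcal/mol: a move by -3.9 kcal/mol.

That move has a median of -4.9 kcal/mol in its class (38 steps computed alike) and runs from -7.0 kcal/mol to -4.0 kcal/mol in eight of ten: this step lies over the upper end of that span.

What to allow for on a next step of this class computed alike: 2.1 kcal/mol around the barrier at B3LYP/def2-SVP with the class's median added, as in eight of ten or more of these steps.

This step's own sum, 22.6 kcal/mol, misses its barrier at B3LYP-D3(BJ)/def2-SVP by 1.0 kcal/mol: within the allowance. With the geometries unchanged, a better level, ωB97M-V/def2-TZVP, gives this step a barrier of 32.9 kcal/mol.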